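What has to happen for `O=[C:7]=[CH:2]Cl.Fc1ccc([CH:8]=[O:6])cc1>>O=[C:7]1[C@@H:2](Cl)[C@H:8](c2ccc(F)cc2)[O:6]1` to go, and how high is the barrier on the way?

Start with the bonds. C2-C8 forms and C7-O6 forms: those are the two new bonds. C2-C7 drops to a single bond, and C8-O6 drops to a single bond. Nothing breaks outright, and every atom of the two partners is found again in the product.

Now read the partners as drawn. On the left stands chloroketene. C7 is its middle carbon, with a double bond to the terminal oxygen on one side and a double bond to C2 on the other, and C2 carries one hydrogen and the chlorine. The second partner is a fluorinated benzaldehyde. C8 is the aldehyde carbon, carrying one hydrogen and the fluorophenyl ring, and O6 is its carbonyl oxygen. The fluorine stands para to C8 on that ring.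

Follow the new connections round the product: C7 to C2, C2 to C8, C8 to O6, and O6 back to C7. That walk closes a four-membered ring, a beta-lactone. C7 keeps its terminal oxygen as a carbonyl group and now carries the ring oxygen O6 as well, so the ring holds an ester group. C2 still bears its hydrogen and the chlorine, and C8 still bears its hydrogen and the fluorophenyl ring. Each of these two carbons has four different neighbours in the product, so the product as drawn has two stereocentres.

That leaves the height of the barrier on the path from the two partners to the product.

No structure was relaxed in a solvent: each number there rests on single points at the gas-phase geometries and is set against the gas phase; energies are electronic, at B3LYP-D3(BJ)/def2-SVP, the barrier counted from the complex of the two partners; 0.5 kcal/mol or less counts as about the same.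

The calculation gives a barrier of 16.6 kcal/mol in the gas phase.

In the conductor-like model acetonitrile lowers the barrier by 4.8 kcal/mol and toluene lowers it by 2.3 kcal/mol.

The chlorine stays on C2 from the left side of the reaction to the right.

In SMD acetonitrile lowers the barrier by 5.4 kcal/mol and toluene lowers it by 2.5 kcal/mol.

Between the conductor-like model and SMD the barrier differs most for acetonitrile: by 0.6 kcal/mol, SMD's being the lower.

Charges are IAO charges.

The labelled atoms are C2 and C7 of chloroketene and C8 and O6 of the aldehyde group, and at them C2-C8 forms, C7-O6 forms, C2-C7 drops to a single bond and C8-O6 drops to a single bond.

At the transition state the labelled atoms bear 0.17 e less charge, signs aside, than at the reactant end of the path.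

Of every 100 steps computed alike whose labelled atoms bear over 0.10 e less charge, signs aside, at the transition state, acetonitrile in the conductor-like model lowers the barrier in 31, leaves it about the same in 36 and raises it in 33: this step is one of the 31 with the lower barrier; in SMD acetonitrile lowers this step's barrier.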